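Before any number, what does the drawing settle? Start from `CC(C)[C:2]([S:1][CH2:4][CH:6]=[CH2:8])=[CH2:3]`. Sulfur S1 is bonded to two carbons, C2 on one side and C4 on the other. C2 carries the isopropyl group and a double bond to the terminal methylene C3. C4 is the methylene end of an allyl chain: it is joined to C6, and C6 is double-bonded to the terminal methylene C8. The isopropyl group on C2 is the one branch next to the reacting atoms. C3, C4, C6 and C8 carry hydrogens and nothing else beyond the chain itself.

What has to happen to these atoms? The whole step is `CC(C)[C:2]([S:1][CH2:4][CH:6]=[CH2:8])=[CH2:3]>>CC(C)[C:2](=[S:1])[CH2:3][CH2:8][CH:6]=[CH2:4]`, and it ends in `[CH2:4]=[CH:6][CH2:8][CH2:3][C:2](=[S:1])C(C)C`, with sulfur doubly bonded to C2 and the isopropyl group still in place. C3-C8 forms and S1-C4 breaks. C2-S1 rises to a double bond and C4-C6 rises to a double bond. C3-C2 drops to a single bond and C6-C8 drops to a single bond. All of this can be read off the two structures, and none of it is an energy.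

Where, then, is the fork? It lies in no bond, because both paths make and break the same ones. The reacting atoms S1, C2, C3, C8, C6 and C4 form a ring of six atoms at the transition state, and that ring is a boat on one path and a chair on the other.

Can the structures alone say which shape has the lower barrier? The forecaster expected that the chair path would have the lower barrier. It reasoned that a chair would keep the six atoms staggered and would let C3 and C8 approach without eclipsing. In a boat, C3 and C8 would be eclipsed relative to the two central atoms. The forecaster judged that no ring constraint or conjugation could favour the boat. It thought that the isopropyl group on C2 would add a cost in the boat. It argued that the sulfur atom would lengthen two ring bonds and would reduce the gap between the two shapes. It guessed a figure for that gap.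

Energies are given in electronic energy at ωB97M-V/def2-TZVP//B3LYP-D3(BJ)/def2-SVP in the gas phase, unless something else is named, and a barrier is counted from the reactant at its lowest located minimum. The two barriers: the blind forecast that the chair path would have the lower barrier holds: the barrier in electronic energy above the reactant at its lowest located minimum at ωB97M-V/def2-TZVP//B3LYP-D3(BJ)/def2-SVP in the gas phase on the boat path, 31.6 kcal/mol, is higher than that on the chair path, 25.8 kcal/mol. The chair path is favoured over the boat path, of the paths computed. The barrier in electronic energy above the reactant at its lowest located minimum at ωB97M-V/def2-TZVP//B3LYP-D3(BJ)/def2-SVP in the gas phase of the chair path lies 5.8 kcal/mol below that of the boat path. As to the size of that gap, the blind forecast of 3.0 kcal/mol for the gap by which the chair path would lie below the other, both barriers taken in electronic energy above the reactant at its lowest located minimum at ωB97M-V/def2-TZVP//B3LYP-D3(BJ)/def2-SVP in the gas phase, came out 2.8 kcal/mol too small.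

A gap between two barriers leaves open what differs between the two saddle points. What has to be known next is where the atoms stand, and two bonds carry that question. For the forming bond, C3-C8 at the boat transition state, 2.20 Å, is longer than that bond at the chair transition state, 2.16 Å. For the breaking bond, S1-C4 at the chair transition state, 2.36 Å, is shorter than that bond at the boat transition state, 2.44 Å.

Distances by themselves do not say how far a bond has changed, and a scale is needed for that. By bond order is meant the Wiberg bond order in the IAO basis, at B3LYP-D3(BJ)/def2-SVP. On that scale, the mean share of their change in bond order that the two forming and breaking bonds have made at the boat transition state, 50%, and that at the chair transition state, 47%, are about the same. Is the change shared evenly between the two bonds? The synchronicity at the boat transition state, 0.80, is smaller than that at the chair transition state, 0.88. Which bond has moved on further? At the boat transition state, S1-C4 is further along than C3-C8. And where along the path do the saddle points stand? The transition state is central in both paths.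

Two checks remain. Could the end of the path hide a difference between the two? The reaction energy in electronic energy between the separate, relaxed molecules of the two sides at ωB97M-V/def2-TZVP//B3LYP-D3(BJ)/def2-SVP in the gas phase on the boat path, -4.6 kcal/mol, and that on the chair path, -4.4 kcal/mol, are about the same. Does the ordering of the barriers rest on one energy method alone? The barrier in electronic energy above the reactant at its lowest located minimum at B3LYP-D3(BJ)/def2-SVP in the gas phase on the boat path, 23.3 kcal/mol, is higher than that on the chair path, 18.8 kcal/mol.

Does the S1-C4 distance at the transition state go along with the barrier in this pair?

In this pair the lower barrier in electronic energy above the reactant at its lowest located minimum at ωB97M-V/def2-TZVP//B3LYP-D3(BJ)/def2-SVP in the gas phase goes with the shorter S1-C4 distance at the transition state.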